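In `CC(C)[C@H]1[C@H]([N+](=O)[O-])[C@H:9]2[N:7]=[N:4][C@@H:5]1[CH:2]=[N:3]2>>CC(C)[C@H]1[C@H]([N+](=O)[O-])[CH:9]=[N:3][CH:2]=[CH:5]1.[N:4]#[N:7]`, the nitro group sits on the ring carbon next to C9, and the isopropyl group sits on the ring carbon next to C5. As drawn, from left to right, this step is a retro-Diels-Alder loss of dinitrogen from the bicyclic adduct of an azine and an alkene. The left side, `CC(C)[C@H]1[C@H]([N+](=O)[O-])[C@@H:9]2[N:3]=[CH:2][C@H:5]1[N:4]=[N:7]2`, is a bicycle with C9 and C5 as its bridgeheads, and each of these two carbons carries one hydrogen. Three bridges of two atoms each join them. One is the nitrogen pair N7 and N4, joined by a double bond, with N7 on C9 and N4 on C5. Another is the pair C2 and N3, also joined by a double bond, with C2 on C5 and N3 on C9; C2 carries one hydrogen, and N3 carries none. The third is the pair of ring carbons that hold the nitro and isopropyl groups. On the right stand two molecules. One is `CC(C)[C@@H]1[CH:5]=[CH:2][N:3]=[CH:9][C@H]1[N+](=O)[O-]`, a six-membered ring with N3 as its single nitrogen atom. The other is dinitrogen, `[N:4]#[N:7]`, made of N4 and N7. Two bonds break: C5-N4 and N7-C9. N4-N7 rises to a triple bond. C5-C2 rises to a double bond. C9-N3 rises to a double bond. N3-C2 drops to a single bond. The geometries come from B3LYP-D3(BJ)/def2-SVP and stay the same at both levels; a reaction energy is the difference between the separate, relaxed molecules of the two sides; electronic energies in the gas phase are used throughout. At M06-2X/def2-TZVP this step's reaction energy is -35.3 kcal/mol; at ωB97M-V/def2-TZVP it is -32.8 kcal/mol: a shift of +2.5 kcal/mol. Over 538 counted steps of this class, the same change of level shifts the reaction energy by +2.1 kcal/mol in the median, by +1.8 kcal/mol to +2.5 kcal/mol in eight of ten; this step is among those counted and lies at the upper end of that span. For a further step in this class, the reaction energy at ωB97M-V/def2-TZVP is estimated as the one at M06-2X/def2-TZVP plus 2.1 kcal/mol, with a margin of 0.4 kcal/mol, as far as that span reaches from the median; the margin tells how well the one level can stand in for the other in this class, not how accurate either is. This step by the rule: -35.3 kcal/mol plus 2.1 kcal/mol comes to -33.2 kcal/mol, against -32.8 kcal/mol at ωB97M-V/def2-TZVP, 0.4 kcal/mol away, inside the margin.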